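In `C/[N:4]=[N+:5](\C)[N-:1]c1c(F)c(F)c(F)c(F)c1F.Cl[C:6]#[CH:8]>>C[N:4]1[N:5](C)[N:1](c2c(F)c(F)c(F)c(F)c2F)[CH:8]=[C:6]1Cl` the nitrogen N1 carries a pentafluorophenyl group and a formal negative charge, N5 carries a methyl group and a formal positive charge, and N4 carries a methyl group. The alkyne partner `[CH:8]#[C:6]Cl` has chlorine on C6 and hydrogen on C8. The second member, `CCOC(=O)[N-:1]/[N+:5](C)=[N:4]/C.Cl[C:6]#[CH:8]>>CCOC(=O)[N:1]1[N:5](C)[N:4](C)[C:6](Cl)=[CH:8]1`, has an ethoxycarbonyl group on N1 in place of the aryl ring, and every other atom is the same. The one change therefore sits directly on an atom that gains a bond. Two bonds form, N1-C8 and N4-C6, and they close a five-membered ring. As drawn, N4-N5 drops to a single bond and the triple bond C6-C8 becomes a double bond.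

From these structures the forecaster reasoned that the carbonyl of the ethoxycarbonyl group would be conjugated with the lone pair of N1, and that this delocalization would have to be partly given up as N1 bonded to C8. The forecaster argued that the same drain of charge from N1 would lower the occupied orbital of that reactant. The pentafluorophenyl group should withdraw charge largely by induction, so N1 should keep more of its nucleophilic character and lose less stabilization on bonding. The ortho fluorines should twist the aryl ring and weaken conjugation further. The forecaster expected the pentafluorophenyl member to have the lower barrier, and it judged that the gap would be set mainly by the stabilization surrendered by the ester-type group.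

Unless something else is named, an energy here is an electronic energy at ωB97M-V/def2-TZVP on geometries from B3LYP-D3(BJ)/def2-SVP in the gas phase, and a barrier is counted from the separated molecules. The blind forecast that the pentafluorophenyl member would have the lower barrier does not hold: the barrier in electronic energy above the separated molecules at ωB97M-V/def2-TZVP//B3LYP-D3(BJ)/def2-SVP in the gas phase for the ethoxycarbonyl member, 10.3 kcal/mol, is lower than that for the pentafluorophenyl member, 16.0 kcal/mol. As to the size of the difference, the blind forecast of 2.0 kcal/mol for the gap by which the pentafluorophenyl member would lie below the other, both barriers taken in electronic energy above the separated molecules at ωB97M-V/def2-TZVP//B3LYP-D3(BJ)/def2-SVP in the gas phase, came out 7.7 kcal/mol too large. The barrier in electronic energy above the separated molecules at ωB97M-V/def2-TZVP//B3LYP-D3(BJ)/def2-SVP in the gas phase of the ethoxycarbonyl member lies 5.7 kcal/mol below that of the pentafluorophenyl member.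

The bond to ask about next is N1-C8, which closes at the atom that carries the varied group. In the optimised structures, N1-C8 at the transition state of the ethoxycarbonyl member, 2.19 Å, is shorter than that bond at the transition state of the pentafluorophenyl member, 2.27 Å. At the other terminal nitrogen, N4-C6 at the transition state of the ethoxycarbonyl member, 2.17 Å, is longer than that bond at the transition state of the pentafluorophenyl member, 2.07 Å. Within the first member, N4-C6 at the transition state of the pentafluorophenyl member, 2.07 Å, is shorter than N1-C8, 2.27 Å. Within the second, N4-C6 at the transition state of the ethoxycarbonyl member, 2.17 Å, and N1-C8, 2.19 Å, are about the same.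

Distances are one measure of these bonds, and bond orders are another. Bond orders are Wiberg bond orders in the IAO basis, at B3LYP-D3(BJ)/def2-SVP. On this measure, the mean share of their change in bond order that the two forming bonds have made at the transition state of the pentafluorophenyl member, 31%, and that at the transition state of the ethoxycarbonyl member, 28%, are about the same. N1-C8 and N4-C6 are about equally far along at the transition state of the ethoxycarbonyl member, and the transition state is early in both members. For the evenness of the two bonds, the synchronicity at the transition state of the ethoxycarbonyl member, 1.00, is larger than that at the transition state of the pentafluorophenyl member, 0.88.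

The step ends at the ring product, and there the reaction energy in electronic energy between the separate, relaxed molecules of the two sides at ωB97M-V/def2-TZVP//B3LYP-D3(BJ)/def2-SVP in the gas phase for the ethoxycarbonyl member, -68.4 kcal/mol, is lower than that for the pentafluorophenyl member, -58.2 kcal/mol. For the method used on the geometries, the barrier in electronic energy above the separated molecules at B3LYP-D3(BJ)/def2-SVP in the gas phase for the ethoxycarbonyl member, 4.8 kcal/mol, is lower than that for the pentafluorophenyl member, 9.4 kcal/mol.

How does the N4-C6 distance at the transition state go with the barrier in this pair?

In this pair the lower barrier in electronic energy above the separated molecules at ωB97M-V/def2-TZVP//B3LYP-D3(BJ)/def2-SVP in the gas phase goes with the longer N4-C6 distance at the transition state.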